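`C[C:2]1=[CH:6][S:9][C@H:4]1OC(F)(F)F`

C4 of the four-membered ring in `C[C:2]1=[CH:6][S:9][C@H:4]1OC(F)(F)F` bears a hydrogen and a trifluoromethoxy group and is bonded to S9 and C2. C2 bears a methyl group and is joined by the ring's double bond to C6, a carbon with one hydrogen that is bonded to S9. The step as drawn leads to the open chain `C/[C:2]([CH:6]=[S:9])=[CH:4]\OC(F)(F)F`. As drawn, from left to right, this step is a four-electron ring opening of a 2H-thiete. S9-C4 breaks, which opens the ring and leaves S9 bonded to C6 alone. S9-C6 rises to a double bond, and C6-C2 drops to a single bond. C2-C4 rises to a double bond. In the product, C6 bears a hydrogen and a terminal sulfur atom; C2 and C4 are the two ends of the new carbon-carbon double bond, with the trifluoromethoxy group on C4 on the same side of it as the methyl group on C2. Counted from the reactant at its lowest located minimum: electronic energies, gas phase, geometries from B3LYP-D3(BJ)/def2-SVP throughout. The barrier of this step: 16.0 kcal/mol at B3LYP/def2-SVP; 16.3 kcal/mol at B3LYP-D3(BJ)/def2-SVP; the move, +0.3 kcal/mol. Computed alike, 106 steps of its class show a median move of +0.2 kcal/mol; eight of ten moves range from -0.5 kcal/mol to +0.7 kcal/mol: this step lies inside that span. In the median the class hardly moves, by +0.2 kcal/mol: what matters is the allowance; for a next step of this class computed alike, add the class's median to its barrier at B3LYP/def2-SVP and allow 0.7 kcal/mol either way for the barrier at B3LYP-D3(BJ)/def2-SVP: eight of ten or more of the steps counted came within the allowance. With no median added, this step's two barriers, 16.0 kcal/mol and 16.3 kcal/mol, are 0.3 kcal/mol apart; with the median added the sum reads 16.2 kcal/mol and misses by 0.1 kcal/mol: within the allowance. This step is one of the 106 steps counted.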